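In `FC(F)(F)[C:5]#[N+:2][O-:3].COC(=O)[CH:7]=[C:8](C)C>>COC(=O)[C@H:7]1[C:5](C(F)(F)F)=[N:2][O:3][C:8]1(C)C` the nitrile oxide carries a trifluoromethyl group on C5, and the alkene carries two methyl groups on C8 and a methoxycarbonyl group on C7. In `FC(F)(F)[C:5]#[N+:2][O-:3].CC(=O)O[CH:7]=[C:8](C)C>>CC(=O)O[C@@H:7]1[C:5](C(F)(F)F)=[N:2][O:3][C:8]1(C)C` the same nitrile oxide meets an alkene with the same two methyl groups on C8, and an acetoxy group, bonded through its oxygen, stands on C7.

Two bonds form in each reaction, C5-C7 and O3-C8. C7-C8 drops to a single bond, and C5-N2 drops to a double bond. The ring that closes has five atoms: C5, N2, O3, C8 and C7. The one change sits on C7, an atom that receives one of the new bonds. The two methyl groups stand on C8, which receives the other new bond.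

What should that change do to the barrier? The forecaster reasoned that the trifluoromethyl group would make the dipole strongly electron-poor. It argued that such a dipole should react best with an alkene carrying a high filled orbital. The forecaster thought that the oxygen lone pair of the acetoxy group would raise that orbital, and that the methoxycarbonyl group would lower it. It also expected the methoxycarbonyl member to sacrifice part of its conjugation on reaching the transition state. The forecaster pictured the acetoxy group donating into cationic character developing at C7. The forecaster concluded that the acetoxy member would have the lower barrier, and it guessed a size for the gap.

The level is ωB97M-V/def2-TZVP//B3LYP-D3(BJ)/def2-SVP in the gas phase, the energies are given in electronic energy and a barrier is counted from the separated molecules, unless something else is named. The blind forecast that the acetoxy member would have the lower barrier does not hold: the barrier in electronic energy above the separated molecules at ωB97M-V/def2-TZVP//B3LYP-D3(BJ)/def2-SVP in the gas phase for the acetoxy member, 12.5 kcal/mol, is higher than that for the methoxycarbonyl member, 10.5 kcal/mol. As for the size of the gap, the blind forecast of 2.5 kcal/mol for the gap by which the acetoxy member would lie below the other, both barriers taken in electronic energy above the separated molecules at ωB97M-V/def2-TZVP//B3LYP-D3(BJ)/def2-SVP in the gas phase, came out 4.5 kcal/mol too large. In the calculation, the barrier in electronic energy above the separated molecules at ωB97M-V/def2-TZVP//B3LYP-D3(BJ)/def2-SVP in the gas phase of the acetoxy member lies 2.0 kcal/mol above that of the methoxycarbonyl member.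

What do the two transition states look like? The reacting atoms form a ring of five atoms in both members, and the methoxycarbonyl member has the s-cis shape.

How far have C5-C7 and O3-C8 come at that point? Bond orders are Wiberg bond orders in the IAO basis, at B3LYP-D3(BJ)/def2-SVP. The two members are about the same in the mean share of their change in bond order that the two forming bonds have made, the share of its change in bond order that C5-C7 has made and the share of its change in bond order that O3-C8 has made, all at the transition state. On the position along the path, the transition state is early in both members.

How evenly do the two bonds change? The methoxycarbonyl member has a synchronicity of 0.86 at the transition state of the methoxycarbonyl member, and the acetoxy member has a synchronicity of 0.81 at the transition state of the acetoxy member.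

Where does the step end? Both reactions end in a ring, `COC(=O)[C@H]1C(C(F)(F)F)=NOC1(C)C` and `CC(=O)O[C@@H]1C(C(F)(F)F)=NOC1(C)C`. The reaction energy in electronic energy between the separate, relaxed molecules of the two sides at ωB97M-V/def2-TZVP//B3LYP-D3(BJ)/def2-SVP in the gas phase for the acetoxy member, -58.3 kcal/mol, is lower than that for the methoxycarbonyl member, -55.4 kcal/mol.

How far does the gap hang on the level? The barrier in electronic energy above the separated molecules at B3LYP-D3(BJ)/def2-SVP in the gas phase for the methoxycarbonyl member, 5.3 kcal/mol, is lower than that for the acetoxy member, 6.9 kcal/mol.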